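`C[C:1](C)=[CH:2][CH2:3][O:7][S@@:4](=O)c1ccc(Cl)cc1`

The two bonds to deal with are C1-S4 and C3-O7, in the reaction as drawn: `C[C:1](C)=[CH:2][CH2:3][O:7][S@@:4](=O)c1ccc(Cl)cc1>>C[C:1](C)([CH:2]=[CH2:3])[S:4](=O)(c1ccc(Cl)cc1)=[O:7]`. The step drawn here, read from left to right, is a [2,3] rearrangement of an allyl sulfinate to an allyl sulfone.

The left side is a sulfinate. S4 carries a para-chlorophenyl ring and a doubly bonded oxygen, and it is drawn with a defined configuration. Through O7 it is tied to C3, a methylene carbon at the end of a branched alkenyl chain. C3 is joined to C2, which bears one hydrogen, and C2 is double bonded to C1, which carries two methyl groups.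

The right side is a sulfone. Here S4 bears the aryl ring and two doubly bonded oxygens, and the drawing has no stereo mark at sulfur. C1 now has four groups on it: the two methyls, S4 and a vinyl group, in which C2 is double bonded to the terminal methylene C3.

The new bond is C1-S4, which joins sulfur to the carbon holding the two methyl groups. C3-O7 breaks, and the methylene carbon is left with no oxygen on it. C1-C2 drops to a single bond and C2-C3 rises to a double bond, which places the alkene one position along the chain. O7-S4 rises to a double bond, and O7 becomes the second sulfone oxygen. The reacting atoms C1, C2, C3, O7 and S4 form a ring of five atoms in the transition state.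

Each reaction energy is taken between the reactant and the product, each at its lowest located minimum; both levels are run on one set of geometries, from B3LYP-D3(BJ)/def2-SVP; the comparison is of electronic energies in the gas phase. For this step the calculation gives a reaction energy of 1.6 kcal/mol at B3LYP-D3(BJ)/def2-SVP and of -10.4 kcal/mol at B3LYP-D3(BJ)/def2-TZVP; the shift is -12.0 kcal/mol; the two levels give the reaction energy opposite signs. Over 98 counted steps of this class, the median shift is -14.5 kcal/mol, with eight of ten between -15.4 kcal/mol and -12.7 kcal/mol; this step, not one of those counted, lies over that span. With a further step of this class in hand, the reaction energy at B3LYP-D3(BJ)/def2-TZVP is estimated as the one at B3LYP-D3(BJ)/def2-SVP less 14.5 kcal/mol, give or take 1.8 kcal/mol, as far as that span reaches from the median; what the margin covers is the shift's spread among the counted steps, not the error of either level. Applied to this step, the rule turns 1.6 kcal/mol into -12.9 kcal/mol (less 14.5 kcal/mol); the value computed at B3LYP-D3(BJ)/def2-TZVP is -10.4 kcal/mol; the difference, 2.5 kcal/mol, is outside the margin; if the 14.5 kcal/mol is left out, the gap comes to 12.0 kcal/mol.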